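Start with the groups you can read off this drawing: `CN(C)C(=O)[C@@:8]1(C(F)(F)F)[CH2:3][C:5](=O)[O:2]1>>CN(C)C(=O)[C:8](C(F)(F)F)=[O:2].O=[C:5]=[CH2:3]`. The step drawn here, read from left to right, is a [2+2] cycloreversion of a beta-lactone to a ketene and a carbonyl compound.

What do you see in the reactant, `CN(C)C(=O)[C@@:8]1(C(F)(F)F)[CH2:3][C:5](=O)[O:2]1`? Its ring has four atoms: C8, C3, C5 and O2. C8 is the busiest of them. Besides its two ring bonds it carries a trifluoromethyl group and a dimethylamide group, the latter joined through its carbonyl carbon, and C8 is the stereocentre as drawn. C3, its neighbour, is a methylene carbon with two hydrogens. C5 is the carbonyl carbon of the lactone, and O2 is the ring oxygen, bridging C5 and C8.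

Which bonds change? C3-C8 breaks and O2-C5 breaks, and these two bonds share no atom. C3-C5 rises to a double bond, giving the ketene `C=C=O`. C8-O2 rises to a double bond, giving `CN(C)C(=O)[C:8](=[O:2])C(F)(F)F`, in which C8 is a ketone carbon.

Nothing was optimised in a solvent model: the gas-phase geometries are kept, and the energy in such a model is computed on them as they are; the barriers told here are electronic energies, all at B3LYP-D3(BJ)/def2-SVP; every barrier is taken from the reactant at its lowest located minimum. For this step a barrier of 49.1 kcal/mol in a conductor-like polarizable continuum model of acetonitrile stands beside one of 49.7 kcal/mol in the SMD (solvation model based on density) continuum model of acetonitrile, and the shift is +0.6 kcal/mol. In the class as counted, 167 steps, eight of ten shifts lie from +0.3 kcal/mol to +0.8 kcal/mol, around a median of +0.5 kcal/mol; this step is one of the counted; it lies within that span. When a further step of the class is taken up, add 0.5 kcal/mol to its barrier in the conductor-like model of acetonitrile to estimate the one in the SMD model of acetonitrile; the margin on that is 0.3 kcal/mol (so far does the span reach from its median); the margin takes up the spread of the shift: how near a continuum model comes to a real solvent is another matter; at 0.3 kcal/mol the margin is over half of the median's 0.5 kcal/mol: the rule says which way the barrier shifts rather than how far. Taking this step as the case, 49.1 kcal/mol plus 0.5 kcal/mol is 49.6 kcal/mol, beside 49.7 kcal/mol computed in the SMD model of acetonitrile, and that leaves 0.1 kcal/mol, inside the margin; had nothing been added, 0.6 kcal/mol would lie between the two.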